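The two partners are `C[CH:1]=[O:5]` and `C/[CH:8]=[CH:6]\[OH:7]`, and the product is `C[CH:1]([OH:5])[CH:8](C)[CH:6]=[O:7]`. In the aldehyde, C1 carries a methyl group and a hydrogen and is doubly bonded to O5. In the enol, C8 carries a methyl group and a hydrogen and is doubly bonded to C6; C6 carries a hydrogen and the hydroxyl oxygen O7, which holds H7. In the product, C1 is bonded to C8, the former H7 sits on O5, and C6 with O7 has become an aldehyde group. Three bonds are therefore made or unmade as drawn: C1-C8 forms, O5-H7 forms, and O7-H7 breaks. Around them, C6-C8 drops to a single bond, C6-O7 rises to a double bond, and C1-O5 drops to a single bond. The atoms C1, O5, H7, O7, C6 and C8 close a ring of six atoms at the transition state, so every change lies on one cycle.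

Several things are open. Where on the path does the transition state lie? How high is it? Does H7 leave O7 as it arrives at O5, or does one of these changes run apart from the other?

Two conventions are needed for what comes next: charges are IAO charges and bond orders are Wiberg bond orders in the IAO basis, and unless something else is named, an energy here is an electronic energy at B3LYP-D3(BJ)/def2-SVP in the gas phase, and a barrier is counted from the complex of the two partners.

At the reactant end of the path the things to look at are the gap between the two carbon atoms and the position of H7 between its two oxygen atoms. The calculation gives that at 1% of the stretch of the path in which the bonds change the electronic energy at B3LYP-D3(BJ)/def2-SVP in the gas phase is 7.0 kcal/mol above the complex of the two partners, with C1-C8 at 2.67 Å (bond order 0.07), O5-H7 at 1.71 Å (0.10), O7-H7 at 0.98 Å (0.75).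

The next thing to look for is the top of the energy profile. According to the calculation, the transition state comes at 45% of the stretch of the path in which the bonds change. The geometry there answers where H7 stands between O7 and O5 and how close the two carbon atoms have come: at 45% of the stretch of the path in which the bonds change the electronic energy at B3LYP-D3(BJ)/def2-SVP in the gas phase is 18.2 kcal/mol above the complex of the two partners, with C1-C8 at 2.20 Å (bond order 0.37), O5-H7 at 1.23 Å (0.42), O7-H7 at 1.19 Å (0.44). For the climb itself the calculation gives a barrier of 18.2 kcal/mol in electronic energy above the complex of the two partners at B3LYP-D3(BJ)/def2-SVP in the gas phase. On the same geometries the second treatment gives a barrier of 21.4 kcal/mol in electronic energy above the complex of the two partners at ωB97M-V/def2-TZVP//B3LYP-D3(BJ)/def2-SVP in the gas phase.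

The question on the hydrogen transfer concerns the two bonds of H7. The calculation finds that along the path O7-H7 and O5-H7 change together.

What remains is the product end, where the carbon-carbon distance, the new hydroxyl group on C1 and the remaining contact of H7 with O7 are to be read. There the calculation gives that at 100% of the stretch of the path in which the bonds change the electronic energy at B3LYP-D3(BJ)/def2-SVP in the gas phase is -9.7 kcal/mol above the complex of the two partners, with C1-C8 at 1.60 Å (bond order 0.91), O5-H7 at 0.97 Å (0.79), O7-H7 at 1.76 Å (0.08).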